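`O=C(O)c1sc(-c2ccccc2)cc1-c1c[c:5]([C@H:3]2[CH2:4][CH2:2][C@H:7]([CH3:6])[CH2:1][CH2:8]2)no1`

Across this step every bond stays in place, and C3 and C7 keep the configuration they carry in the drawing: `O=C(O)c1sc(-c2ccccc2)cc1-c1c[c:5]([C@H:3]2[CH2:4][CH2:2][C@H:7]([CH3:6])[CH2:1][CH2:8]2)no1`. The atoms in motion are those of the ring C7-C2-C4-C3-C8-C1. What happens here is a cyclohexane ring moving out of its chair. C3 and C7 stand opposite each other across that ring, joined by the methylene pair C2 and C4 along a path on the far side and by the methylene pair C1 and C8 along the other path. Both geometries and energies were computed with OrbMol v2 (a neural network potential). C7 carries the methyl group C6. C3 carries an isoxazole through the bond C3-C5, and C5 is the isoxazole carbon beside the ring nitrogen. At the far end of the isoxazole, the carbon beside its oxygen joins a thiophene. That thiophene bears a carboxylic acid on the neighbouring carbon, which lies next to sulfur, and a phenyl group on the carbon at the other side of sulfur. This whole aromatic assembly hangs from C3 as a unit and follows wherever C3 goes, while the ring atoms do the folding.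

The drawing leaves several matters open. Which chair is the starting form, and how do C6 and C5 sit on it? What shape does the ring reach on leaving that chair? How much does the puckering change along the way? How tall is the barrier, and where does the second minimum lie? Does the step run on as far as the other chair?

The shapes come first. The chair is the one in which C6 on C7 is equatorial and C5 on C3 is equatorial. The ring starts as a chair and finishes as a twist-boat. In the chair the total pucker of the ring is 0.57 Å, at the top of the barrier 0.58 Å, in the twist-boat 0.78 Å. These three points frame the energies. Barriers count from the starting form, as gas-phase electronic energy, unless noted. The passage out of the chair costs an 11.8 kcal/mol barrier in electronic energy. One starting conformer lies behind the barrier. The thermal treatment gives a barrier of 11.8 kcal/mol in free energy at 298 K, low modes after Grimme. The second minimum sits 6.5 kcal/mol above the first in electronic energy. The free energy of the step at 298 K comes to 6.6 kcal/mol. That second well is bounded by a return barrier of 5.3 kcal/mol in electronic energy. The potential imitates ωB97M-V with def2-TZVPD. The ring atoms carry the whole of this motion, and the isoxazole stays on C3 throughout. The step stops short of the other chair, which was not calculated.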